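Start with what sits on the ring in `C[n:8]1[cH:2]c[cH:1][c:6]1O`. It is a five-membered ring holding one nitrogen, N8, which carries a methyl group. N8 is bonded to two ring carbons: C2, which bears a hydrogen, and C6, which bears the hydroxyl group. C1 is the ring neighbour of C6 and carries the hydrogen H1. In the product `C[N:8]1[CH+:2]C=[C-:1][C@@H:6]1O` that hydrogen has moved next door. C1-H1 breaks and C6-H1 forms. C6 ends up with four single bonds and is a stereocentre, C2 is drawn with a positive charge and C1 with a negative one. There is no second molecule to carry the hydrogen, so C1, H1 and C6 make up a ring of three atoms at the transition state.

What would one expect from these drawings alone? The forecaster reasoned that a hydrogen shift through such a tight triangle should be costly in any case. It reasoned that the product would lie very high, since the ring would give up its cyclic conjugation and would carry separated charges with no solvent around it. The forecaster concluded that the transition state should therefore look like the product. The forecaster expected the hydrogen to have to leave C1 before C6 could take it up. The forecaster pictured one transition state with no intermediate on the way. The forecaster judged that the cost of the shift and the penalty of the product would add up to a very high barrier.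

Now to the path itself, and a word on conventions: energies are given in electronic energy at B3LYP-D3(BJ)/def2-SVP in the gas phase, unless something else is named, and a barrier is counted from the minimum at the reactant end of the path. Also, bond orders are Wiberg bond orders in the IAO basis and charges are IAO charges.

The place to look is the top of the path, where H1 stands between its two carbons. The calculation finds that at 59% of the stretch of the path in which the bonds change the electronic energy at B3LYP-D3(BJ)/def2-SVP in the gas phase is 74.3 kcal/mol above the minimum at the reactant end of the path, with C6-H1 at 1.22 Å (bond order 0.59), C1-H1 at 1.49 Å (0.29). On where that top lies: the blind forecast that the transition state would be late holds: judged by how far the bond changes have come, the transition state is late.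

The next thing to look at is H1 at the product end of the stretch, and what the energy is there. The calculation finds that at 99% of the stretch of the path in which the bonds change the electronic energy at B3LYP-D3(BJ)/def2-SVP in the gas phase is 69.5 kcal/mol above the minimum at the reactant end of the path, with C6-H1 at 1.13 Å (bond order 0.84), C1-H1 at 1.92 Å (0.06).

Is there any resting place between the two ends? On the number of stages: the blind forecast that the path would run in one stage holds: the path has a single stage.

Do the two bonds to H1 change one after the other? On the sequence: the forecast that C1-H1 would change before C6-H1 along the path stays open: the calculation does not settle it.

That leaves the height of the climb. The calculation gives a barrier of 74.3 kcal/mol in electronic energy above the minimum at the reactant end of the path at B3LYP-D3(BJ)/def2-SVP in the gas phase. Energies recomputed on the same geometries give a barrier of 70.9 kcal/mol in electronic energy above the minimum at the reactant end of the path at ωB97M-V/def2-TZVP//B3LYP-D3(BJ)/def2-SVP in the gas phase. On the height: the blind forecast of 68.0 kcal/mol for the barrier in electronic energy above the minimum at the reactant end of the path at B3LYP-D3(BJ)/def2-SVP in the gas phase came out 6.3 kcal/mol too low.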